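In the reaction as drawn, `CC(=O)[N-:4][N+:5](C)=[CH2:2].O=C[CH:8]=[CH2:6]>>CC(=O)[N:4]1[N:5](C)[CH2:2][CH2:6][C@H:8]1C=O`, an acetyl group sits on N4, a methyl group on N5 and a formyl group on C8. The step drawn here, read from left to right, is a 1,3-dipolar cycloaddition of an azomethine imine to an alkene.

The azomethine imine `CC(=O)[N-:4][N+:5](C)=[CH2:2]` offers three atoms in a row: C2, N5 and N4. C2 is a methylene end with two hydrogens and no other substituent, doubly bonded to N5. N5 carries the formal positive charge and the methyl group. N4 is singly bonded to N5 and carries the formal negative charge; its other neighbour is the carbonyl carbon of the acetyl group. The alkene `O=C[CH:8]=[CH2:6]` is acrolein. Its double bond joins C6, a second methylene end, to C8, which bears one hydrogen and the formyl group.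

Two bonds form between the partners. C2-C6 is the new bond between the two methylene ends, and N4-C8 is the new bond between the acetyl-bearing nitrogen and the formyl-bearing carbon. C2-N5 drops to a single bond, and C6-C8 drops to a single bond. The nitrogen-nitrogen link stays in place, and the acetyl, methyl and formyl groups stay on their atoms.

What is new in the product `CC(=O)[N:4]1[N:5](C)[CH2:2][CH2:6][C@H:8]1C=O` is a neutral five-membered ring of N4, N5, C2, C6 and C8, with C8 drawn as a stereocentre of one configuration. The shape of the transition state is endo, with the formyl C=O turned s-cis to the reacting C6-C8 double bond.

Counted from the complex of the two partners: electronic energies, gas phase, geometries from B3LYP-D3(BJ)/def2-SVP throughout. From the separated molecules this step's barrier at B3LYP-D3(BJ)/def2-SVP reads -0.2 kcal/mol: the minus sign means that the saddle point lies below them; they first bind to a complex 4.9 kcal/mol below them, and from that complex the barriers here are counted. One caution: in a basis of this size each partner borrows the other's basis functions once the two are close, which lowers the complex and the transition state by a few kcal/mol against the separated molecules (basis-set superposition). This step's barrier is 4.7 kcal/mol at B3LYP-D3(BJ)/def2-SVP and 6.8 kcal/mol at B3LYP-D3(BJ)/def2-TZVP: it moves by +2.1 kcal/mol. In its class, 133 steps computed alike, the same change comes to +2.3 kcal/mol in the median and to between +1.6 kcal/mol and +2.9 kcal/mol in eight of ten: this step lies inside that span. For a next step of this class computed alike: add the class's median to the barrier at B3LYP-D3(BJ)/def2-SVP and allow for 0.7 kcal/mol: in eight of ten or more of these steps the sum lay that near the barrier at B3LYP-D3(BJ)/def2-TZVP. On this step itself 4.7 kcal/mol with the median added gives 7.0 kcal/mol, 0.2 kcal/mol from the 6.8 kcal/mol at B3LYP-D3(BJ)/def2-TZVP: within that allowance; without the median added the miss is 2.1 kcal/mol; this step is itself among the 133 steps counted.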